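Start with what you can read off the drawing: `CCO[C:6](=[CH2:1])[CH2:9][N+:7](C)(C)[O-:2]>>CCO[C:6]([CH2:1][O:2][N:7](C)C)=[CH2:9]`. As drawn, from left to right, this step is a [2,3]-Meisenheimer rearrangement of an allylic amine oxide. What sits at the reacting atoms? N7 bears a positive formal charge and four substituents: two methyl groups, the negatively charged O2 and the methylene carbon C9. C9 is joined to C6, and C6 carries an ethoxy group and a double bond to C1, a methylene end. Which bonds change? C9-N7 breaks, and C1-O2 forms. C1-C6 drops to a single bond, and C6-C9 rises to a double bond. What do you get? In the product, O2 stands between C1 and N7, and neither of these two atoms carries a formal charge. C1 is now a methylene carbon between O2 and C6, and C9, with no nitrogen on it, is the new methylene end. Each barrier stands above the reactant at its lowest located minimum; the barriers told here are electronic energies, all at B3LYP-D3(BJ)/def2-SVP; a solvent model enters by single points alone, on the geometries optimised in the gas phase. This step has a barrier of 14.8 kcal/mol in the gas phase and one of 18.5 kcal/mol in a conductor-like polarizable continuum model of toluene, and the shift is +3.7 kcal/mol. With 91 steps of this class counted, the shift of the barrier has +2.4 kcal/mol as its median and +1.1 kcal/mol to +3.1 kcal/mol as the span of eight in ten; this step is one of the counted; it lies above that span. For a further step that belongs to this class, add 2.4 kcal/mol to its barrier in the gas phase to estimate the one in the conductor-like model of toluene; the margin that goes with the estimate is 1.3 kcal/mol (so far does the span reach from its median); the margin takes up the spread of the shift: how near a continuum model comes to a real solvent is another matter; at 1.3 kcal/mol the margin is over half of the median's 2.4 kcal/mol: the rule says which way the barrier shifts rather than how far. This step's barrier by the rule is 14.8 kcal/mol plus 2.4 kcal/mol, which is 17.2 kcal/mol; the barrier computed in the conductor-like model of toluene is 18.5 kcal/mol; the gap, 1.3 kcal/mol, lies inside the margin; had nothing been added, 3.7 kcal/mol would lie between the two; a step past the span's end nearer the median may still be inside the margin, which goes by the longer side. This step's gas-phase barrier is better taken from ωB97M-V/def2-TZVP, which on the same geometries gives 28.3 kcal/mol.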